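The bonds to be made in `COC(=O)[c:2]1[n:10][n:7][cH:5][n:4][n:11]1.Br[C:9]#[CH:6]>>COC(=O)[C@@:2]12[N:10]=[N:7][C@@H:5]([N:4]=[N:11]1)[CH:6]=[C:9]2Br` are C2-C9 and C5-C6, and none is drawn as broken. As drawn, from left to right, this step is a Diels-Alder reaction of an azine with an alkyne. The azine is `COC(=O)[c:2]1[n:10][n:7][cH:5][n:4][n:11]1`, a six-membered ring of four nitrogen atoms and two carbon atoms, with C2 and C5 opposite each other. C2 bears the ester group and C5 a hydrogen atom; N10 and N11 flank C2, and N7 and N4 flank C5. The alkyne is `[CH:6]#[C:9]Br`, in which C9 bears the bromine atom and C6 a hydrogen atom. The new bond C2-C9 joins the ester-bearing carbon to the bromine-bearing carbon, and the new bond C5-C6 joins the two carbons that bear hydrogen. In the azine ring, C2-N10, C2-N11, N7-C5 and N4-C5 each drop to a single bond, while N10-N7 and N11-N4 each rise to a double bond. C9-C6, triple in the alkyne, is double in the product. That product, `COC(=O)[C@:2]12[N:10]=[N:7][C@H:5]([CH:6]=[C:9]1Br)[N:4]=[N:11]2`, is bicyclic, with C2 and C5 as its bridgeheads, joined by three bridges of two atoms each. Measured from the separated molecules, the two barriers share one level, B3LYP-D3(BJ)/def2-SVP, which also gave geometries and harmonic frequencies; each gas counts as ideal, 1 atm, 298.15 K; in this class two molecules meet at the saddle point. The Gibbs free energy of activation is the electronic barrier plus the changes in zero-point energy and thermal enthalpy, plus the entropy term, which is minus the temperature times the change in entropy. On this step a correction of +13.0 kcal/mol links the electronic barrier, 13.1 kcal/mol, to the barrier in free energy, 26.1 kcal/mol. By itself the entropy term is +13.1 kcal/mol: two molecules that moved freely are one unit at the saddle point, and that motion is now vibration. Counted over 182 of the class's steps, the correction has a median of +14.5 kcal/mol; the middle four fifths reach from +12.5 kcal/mol to +16.4 kcal/mol; the step told here lies inside that range. For a further step of the class: its electronic barrier plus 14.5 kcal/mol, margin 2.0 kcal/mol: enough in at least four of five counted steps. Checked on this step itself: 27.6 kcal/mol from the rule, 26.1 kcal/mol from the calculation, a distance of 1.5 kcal/mol, inside the margin.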